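Question: which bonds change in `C/[C:4]([C:5]#N)=[C:3](\C)[CH:8]=O>>C[C:4]#[C:3]C.N#[C:5][CH:8]=O`, and how high is the barrier of this step?

The bonds to be made and broken are these: C8-C5 forms, C3-C8 breaks, C4-C5 breaks, and C3-C4 goes from a double bond to a triple bond. The steps of its class are taken from two public data sets and computed anew: those in which the same pattern of bonds between the same elements forms, breaks and changes in order.

The reactant `C/[C:4]([C:5]#N)=[C:3](\C)[CH:8]=O` is an open-chain unsaturated aldehyde with six carbon atoms, one nitrogen and one oxygen, and every species in the step is neutral as drawn. Its centre is the C3-C4 double bond, and each of the two alkene carbons carries two groups. C4 bears a methyl group and the cyano group, whose carbon is C5. C3 bears a methyl group and the formyl group, whose carbon is C8. As drawn, the two methyl groups stand on one side of the double bond, and the cyano group and the formyl group stand on the other. C5 and C8 share no bond in the reactant; the path between them runs through C4 and C3.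

One molecule gives two in this step. The cyano group leaves C4 and ends up on C8, with its carbon-nitrogen triple bond intact, and the formyl group keeps its hydrogen and its oxygen. No hydrogen changes its place, and both methyl groups stay where they are. At the saddle point the reacting atoms C3, C4, C5 and C8 form a ring of four atoms. One product is the alkyne `C[C:4]#[C:3]C`, where C3 and C4 each bear one methyl group beside the new triple bond. The other is formyl cyanide, `N#[C:5][CH:8]=O`, where C8 now bears the cyano group through the new C8-C5 bond.

Gas phase, electronic energies, barriers from the minimum at the reactant end of the path; the geometries come from B3LYP-D3(BJ)/def2-SVP. This step's barrier reads 94.4 kcal/mol at M06-2X/def2-TZVP and 94.0 kcal/mol at ωB97M-V/def2-TZVP, a move by -0.4 kcal/mol. That move has a median of -0.1 kcal/mol in its class (64 steps computed alike) and runs from -2.3 kcal/mol to +1.7 kcal/mol in eight of ten: this step lies inside that span. The class's median move, -0.1 kcal/mol, is small: what counts on a next step of this class computed alike is the allowance: the barrier at M06-2X/def2-TZVP with the median added came within 2.2 kcal/mol of the barrier at ωB97M-V/def2-TZVP in eight of ten or more of these steps. For this step too the sum came within the allowance: 94.3 kcal/mol, 0.3 kcal/mol from its barrier at ωB97M-V/def2-TZVP; without the median added the miss is 0.4 kcal/mol; this step is itself among the 64 steps counted.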